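The reactant `N=[C:2]=[N:6][CH2:5]O` is a chain in which the central carbon C2 carries two cumulated double bonds, one to a terminal nitrogen that bears a hydrogen and one to N6. N6 is in turn singly bonded to C5, a saturated carbon that holds a hydroxyl group and the hydrogen H5. The product `[H]/N=[C:2]1/[NH:6][CH:5]1O` is a three-membered ring made of C2, N6 and C5, with the terminal nitrogen left outside the ring as an imine on C2 and the hydroxyl group still on C5. With labels the step reads `N=[C:2]=[N:6][CH2:5]O>>[H]/N=[C:2]1/[NH:6][CH:5]1O`. C5-C2 forms and closes the ring. N6-H5 forms, and C5-H5 breaks. The hydrogen thus moves between two atoms that are themselves bonded, and the reacting atoms C2, N6, C5 and H5 form a ring of four atoms at the transition state.

From the structures alone, the forecaster reasoned that C5 should have no means of attacking C2 while it still carries H5. It thought that C5 would become able to bond to C2 only once the hydrogen had begun to leave toward N6. The forecaster expected the hydroxyl group and the nitrogen lone pairs to support the carbene-like character that would then develop at C5. The hydrogen transfer was therefore expected to come first and the ring closure second, so that the path would run in two stages through a single transition state. The forecaster pictured a transition state that would be governed by the hydrogen motion, and it expected that state to be central. As for the height, the forecaster argued that the hydrogen shift should be costly in itself, that a small ring with an exocyclic double bond would add to the cost, and that the cumulene would have to bend for C5 to reach C2. It guessed a very high barrier on these grounds.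

Two conventions are needed for what comes next. For the energies, unless something else is named, an energy here is an electronic energy at B3LYP-D3(BJ)/def2-SVP in the gas phase, and a barrier is counted from the minimum at the reactant end of the path. For the bonds, the bond orders are of Wiberg's kind, in the IAO basis and the charges are IAO charges.

What there is to look at near the reactant end is the distance between C5 and C2, set against the two bonds to H5: 26% into the stretch of the path in which the bonds change, the electronic energy at B3LYP-D3(BJ)/def2-SVP in the gas phase stands at 53.2 kcal/mol above the minimum at the reactant end of the path; C5-C2 is 1.82 Å long (bond order 0.31), N6-H5 is 2.04 Å long (0.01), C5-H5 is 1.09 Å long (0.92). The same three contacts can then be inspected near the product end, where the position of H5 between C5 and N6 is the matter of interest: 97% into that stretch the energy stands at 66.3 kcal/mol; C5-C2 is 1.46 Å long (bond order 0.95), N6-H5 is 1.05 Å long (0.79), C5-H5 is 1.61 Å long (0.11).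

Between these two points lies the saddle point, and in the calculation the transition state lies at 72% of the stretch of the path in which the bonds change. On its character, the blind forecast that the transition state would be central holds: judged by how far the bond changes have come, the transition state is central. The sequence of the bond changes is settled by the computed bond orders along the path, and here the forecast that C5-H5 would change before C5-C2 along the path does not hold: along the path C5-H5 lags behind C5-C2. For the new bond to hydrogen, along the path C5-C2 changes before N6-H5. The blind forecast that the path would run in two stages does not hold: the path runs in one stage.

There remains the height of the climb. The path itself has a barrier in electronic energy above the minimum at the reactant end of the path at B3LYP-D3(BJ)/def2-SVP in the gas phase that comes to 83.0 kcal/mol. A single-point evaluation on the same geometries yields a barrier in electronic energy above the minimum at the reactant end of the path at ωB97M-V/def2-TZVP//B3LYP-D3(BJ)/def2-SVP in the gas phase that comes to 79.6 kcal/mol. Against the path's own value, the blind forecast of 62.0 kcal/mol for the barrier in electronic energy above the minimum at the reactant end of the path at B3LYP-D3(BJ)/def2-SVP in the gas phase was 21.0 kcal/mol too low.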